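The first look at `CS(=O)(=O)[C:9]([CH:3]=[CH2:5])=[CH2:8].CN(C)C(=O)[C:2]#[CH:6]>>CN(C)C(=O)[C:2]1=[CH:6][CH2:8][C:9](S(C)(=O)=O)=[CH:3][CH2:5]1` goes to the triple bond of one molecule and the pair of conjugated double bonds of the other. Two bonds must form, C5-C2 and C8-C6, and they close a six-membered ring. C3-C9 rises to a double bond, while C5-C3 and C9-C8 drop to single bonds. The triple bond C2-C6 ends as the double bond of the ring. The step drawn here, read from left to right, is a Diels-Alder reaction with an alkyne as the dienophile. Turning an acyl group about its bond to the alkyne carbon can give more than one saddle point, and only one of them is given here, so its barrier is not shown to be the lowest; a check of eight reactions of amide, aldehyde, trifluoromethyl ketone and diester alkynes (b3lyp-d3bj with def2-svp, up to five starts each) found two to four, the two lowest about the same in height on six, close on two. Partner A is `[CH2:5]=[CH:3][C:9](=[CH2:8])S(C)(=O)=O`, which bears C3, C5, C8 and C9, and partner B is `[CH:6]#[C:2]C(=O)N(C)C`, which bears C2 and C6. C9 bears the methylsulfonyl group, C2 bears the dimethylamide group, and C6 bears a hydrogen.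

The forecaster reasoned that the amide group would pull electron density toward itself and make C6 the carbon most eager to accept electrons. It reasoned that the sulfonyl group would drain the diene as well. Two electron-poor partners should give a higher barrier than a donor-acceptor pair. An alkyne should also add more sluggishly, because its linear triple bond would have to bend toward the ring geometry. The forecaster thought the diene would take up the cisoid shape easily, and this argument would count against the others. From this balance the forecaster inferred a single value for the barrier. The forecaster expected C8 to bond to the electrophilic end of the alkyne. C8-C6 should therefore be the shorter forming bond, and C5-C2, joining the remote diene end to the amide-bearing carbon, should be the longer one. The forecaster concluded that both distances would still exceed a full bond and that the alkyne would be only partly bent. The forecaster judged such a transition state to be central.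

A saddle point with a single imaginary frequency of 447i cm-1 links the two sides, and the path runs in one stage. How do the orbitals of the two partners line up? The gap from the HOMO of partner A to the LUMO of partner B at B3LYP-D3(BJ)/def2-SVP, 6.5 eV, is larger than the gap from the HOMO of partner B to the LUMO of partner A at B3LYP-D3(BJ)/def2-SVP, 5.0 eV. For the energies, the setting, unless another is named: electronic energy, ωB97X-D/def2-SVP//B3LYP-D3(BJ)/def2-SVP, the gas phase, with a barrier measured from the separated molecules. The step as a whole carries a -77.0 kcal/mol reaction energy in electronic energy between the separate, relaxed molecules of the two sides at ωB97X-D/def2-SVP//B3LYP-D3(BJ)/def2-SVP in the gas phase. Reaching the saddle point costs each partner energy of deformation. The electronic distortion energy of partner B at B3LYP-D3(BJ)/def2-SVP in the gas phase, 9.8 kcal/mol, is smaller than that of partner A, 15.4 kcal/mol. For the saddle point itself, the 15.4 kcal/mol of electronic energy to distort partner A, the 9.8 kcal/mol of electronic energy to distort partner B and the electronic interaction energy of -17.0 kcal/mol between them add up to the barrier of 8.2 kcal/mol in electronic energy above the separated molecules at B3LYP-D3(BJ)/def2-SVP in the gas phase. As for the height of the climb, one set of structures, the saddle point and the minima on both sides as optimised at B3LYP-D3(BJ)/def2-SVP, gives a barrier in electronic energy above the separated molecules in the gas phase of 8.2 kcal/mol at B3LYP-D3(BJ)/def2-SVP, 9.0 kcal/mol at PBE0-D3(BJ)/def2-TZVP, 14.5 kcal/mol at ωB97X-D/6-311+G(d,p), 15.5 kcal/mol at ωB97X-D/def2-TZVP and 12.5 kcal/mol at ωB97X-D/def2-SVP. The blind forecast of 23.0 kcal/mol for the barrier in electronic energy above the separated molecules at ωB97X-D/def2-SVP//B3LYP-D3(BJ)/def2-SVP in the gas phase came out 10.5 kcal/mol too high.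

The geometry comes next. The optimised saddle point has C5-C2 at 2.46 Å at the transition state, against C5-C2 at 1.51 Å at the product end of the path. The blind forecast of 2.38 Å for C5-C2 at the transition state came out 0.08 Å too short, which counts as a hit. The other forming bond stands at C8-C6 at 2.13 Å, against C8-C6 at 1.50 Å at the product end of the path. For this distance, the blind forecast of 2.18 Å for C8-C6 at the transition state came out 0.05 Å too long, which counts as a hit. The motion across the saddle point divides between the two: C5-C2 makes up 34% of the stretching of the two forming bonds in the imaginary mode, and C8-C6 makes up 66% of the stretching of the two forming bonds in the imaginary mode.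

Bond orders give a second view of the same structure, and here by bond order is meant the Wiberg bond order in the IAO basis, by charge the IAO charge, at B3LYP-D3(BJ)/def2-SVP. The calculation assigns a C5-C2 bond order of 0.22 at the transition state and a C8-C6 bond order of 0.37. Among the bonds already present, the saddle point has a C2-C6 bond order of 2.48, a C3-C9 bond order of 1.28 and a C5-C3 bond order of 1.63. The forming bonds also yield a synchronicity of 0.76 at the transition state. C5-C2 has made 22% of its change in bond order at the transition state, and C8-C6 has made 36% of its change in bond order. The two forming bonds have made 29% of their change in bond order on average. The blind forecast that the transition state would be central does not hold: the transition state is early. With the geometries unchanged, a better level, ωB97M-V/def2-TZVP, gives this step a barrier of 14.4 kcal/mol and a reaction energy of -68.8 kcal/mol.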